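How high is the barrier when the azide adds to each of these four alkynes, and what else shifts from one member to the next?

In `C[Si](C)(C)[N:7]=[N+:9]=[N-:5].c1cc([C:6]#[CH:4])ccn1>>C[Si](C)(C)[n:7]1[n:9][n:5][cH:4][c:6]1-c1ccncc1`, the two bonds to make are N7-C6 and N5-C4. Go through the labels with me. N7 is the nitrogen that carries the silicon, and N5 sits at the other end of the nitrogen chain. C6 is the alkyne carbon that carries the ring, and C4 is the alkyne carbon that carries the hydrogen. As drawn, no bond has to break. The chain N7-N9-N5 stays joined, and C6 stays joined to C4, although the triple bond between them is gone in the product. With N7-C6 and N5-C4 in place, the atoms N7, N9, N5, C4 and C6 make one ring of five atoms, and the reacting atoms at the transition state form a ring of five atoms as well.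

Now, what differs? The azide, `C[Si](C)(C)N=[N+]=[N-]`, is common to all four members. The change sits on the alkyne, at C6: `[CH:4]#[C:6]c1ccncc1` carries the 4-pyridyl group, `[CH:4]#[C:6]c1ccc(Cl)cc1` the 4-chlorophenyl group, `[CH:4]#[C:6]c1ccccc1F` the 2-fluorophenyl group and `[CH:4]#[C:6]c1ccc(Br)cc1` the 4-bromophenyl group. Each of these groups is a ring of six atoms, joined to C6 through one ring carbon. In the 4-chlorophenyl and 4-bromophenyl groups, the halogen stands on the ring carbon opposite that joint. In the 4-pyridyl group, the opposite position is a ring nitrogen. In the 2-fluorophenyl group, the fluorine stands on the ring carbon next to the joint. Three members carry a halogen, then, and one carries a ring nitrogen.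

How high is the climb in each member? Here the level is ωB97M-V/def2-TZVP//B3LYP-D3(BJ)/def2-SVP in the gas phase, energies are told in electronic energy and a barrier is measured from the separated molecules, save where something else is named. The four members stand in rising order of the barrier in electronic energy above the separated molecules at ωB97M-V/def2-TZVP//B3LYP-D3(BJ)/def2-SVP in the gas phase: the 4-pyridyl member, 20.2 kcal/mol, and the 2-fluorophenyl member, 20.3 kcal/mol, and the 4-bromophenyl member, 20.7 kcal/mol, and the 4-chlorophenyl member, 20.8 kcal/mol, about the same. Across the series the calculation spans a range of 0.6 kcal/mol between the lowest and the highest value of the barrier in electronic energy above the separated molecules at ωB97M-V/def2-TZVP//B3LYP-D3(BJ)/def2-SVP in the gas phase in the series.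

Let us put a second quantity beside those barriers. What does the whole step give, from the separate molecules to the finished ring? The members stand in rising order of the reaction energy in electronic energy between the separate, relaxed molecules of the two sides at ωB97M-V/def2-TZVP//B3LYP-D3(BJ)/def2-SVP in the gas phase: the 2-fluorophenyl member, -67.3 kcal/mol; the 4-chlorophenyl member, -66.1 kcal/mol, and the 4-bromophenyl member, -66.0 kcal/mol, and the 4-pyridyl member, -66.0 kcal/mol, about the same.

Next, look inside the saddle point. What are the distances across the two forming bonds? N7-C6 at the transition state of the 2-fluorophenyl member, 2.23 Å, is longer than N5-C4, 2.05 Å, and N7-C6 at the transition state of the 4-bromophenyl member, 2.22 Å, is longer than N5-C4, 2.06 Å. N5-C4 at the transition state of the 4-chlorophenyl member, 2.06 Å, is shorter than N7-C6, 2.22 Å, and N5-C4 at the transition state of the 4-pyridyl member, 2.05 Å, is shorter than N7-C6, 2.22 Å.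

How far have those bonds come in terms of bond order? The bond orders are of Wiberg's kind, in the IAO basis and the charges are IAO charges, at B3LYP-D3(BJ)/def2-SVP. The transition state is early in all four members. The two forming bonds have made 24% of their change in bond order on average at the transition state of the 4-pyridyl member, and the two forming bonds have made 24% of their change in bond order on average at the transition state of the 4-chlorophenyl member. For the remaining pair, the two forming bonds have made 24% of their change in bond order on average at the transition state of the 2-fluorophenyl member, and the two forming bonds have made 24% of their change in bond order on average at the transition state of the 4-bromophenyl member.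

How evenly do the two bonds change? The optimised structures carry a synchronicity of 0.87 at the transition state of the 2-fluorophenyl member and a synchronicity of 0.88 at the transition state of the 4-pyridyl member. The two members with a halogen opposite the joint carry a synchronicity of 0.88 at the transition state of the 4-bromophenyl member and a synchronicity of 0.88 at the transition state of the 4-chlorophenyl member.

One last question, on the atom that bears the varied group: what charge does it hold? The calculation has C6 with a charge of -0.03 e at the transition state of the 4-pyridyl member, and beside it C6 with a charge of -0.02 e at the transition state of the 2-fluorophenyl member. The remaining pair shows C6 with a charge of -0.02 e at the transition state of the 4-chlorophenyl member and C6 with a charge of -0.02 e at the transition state of the 4-bromophenyl member.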